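Before anything is claimed, what do the drawn structures show? The step is `Cc1nc(-c2ccccc2)sc1-c1cc([S@@:4]([CH2:3][CH:9]=[CH2:7])=[O:6])[nH]n1>>n1c(C)c(-c2cc([nH]n2)[S:4][O:6][CH2:7][CH:9]=[CH2:3])sc1-c1ccccc1`. In the reactant S4 carries O6, the allyl group through C3, and a pyrazole ring, bonded at the carbon next to the ring nitrogen that bears hydrogen. C3 is a methylene group, C9 bears one hydrogen, and C7 is the terminal methylene of the double bond. The pyrazole also carries a thiazole ring with a methyl group and a phenyl group.

Which bonds have to change? C7-O6 forms and C3-S4 breaks. S4-O6 drops to a single bond, C7-C9 becomes a single bond, and C9-C3 becomes double. Read left to right, the step is a [2,3]-sigmatropic shift of an allyl sulfoxide.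

What could one guess from these structures alone? The forecaster expected C3-S4 to stretch far at the saddle point, since bonds to sulfur were long and tolerated large extension. The forecaster expected the forming C7-O6 bond to stay long there, with both partial bonds weak. For the barrier, the forecaster reasoned that the sulfoxide oxygen was electron-rich and that the bond from sulfur to the allylic carbon was weak. It judged that the pyrazole ring should lower the barrier slightly against a simple alkyl sulfoxide.

Those are guesses, so the geometry has to be checked first. What is the breaking bond like in the reactant? The computed structure shows a C3-S4 distance of 1.83 Å at the path's reactant end. And at the saddle point? There the calculation shows C7-O6 of length 1.99 Å and C3-S4 at 2.43 Å at the saddle point. On the forming bond, the guess of 2.10 Å for C7-O6 was 0.11 Å too long. The forecast of 2.40 Å for C3-S4 turned out 0.03 Å too short. In the product the new bond appears as C7-O6 at 1.44 Å at the end of the path.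

Distances alone leave a question open: what bonding do they carry? Here, GFN2-xTB supplied the bond orders, of Wiberg's kind. The two bonds drawn as forming and breaking show C7-O6 with a bond order of 0.36 at the saddle and C3-S4 with a bond order of 0.34. The three allyl carbons show C9-C3 with a bond order of 1.52 and C7-C9 with a bond order of 1.43. For sulfur and oxygen the saddle point has S4-O6 with a bond order of 1.57.

What remains to be known is the cost: how high is this saddle point? The neural network potential OrbMol v2 gave the geometries and energies. The measure is gas-phase electronic energy, from the path's first minimum, save where noted. The computation yields a barrier of 24.5 kcal/mol. The blind guess of 23.0 kcal/mol for the barrier was 1.5 kcal/mol too low. The path started from a single initial conformer.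

One last question: what is the energy balance of the step? It comes out as a -0.4 kcal/mol reaction energy between the two end minima. The potential mimics ωB97M-V with def2-TZVPD. To match DFT on similar steps, the energy of the saddle point was lowered by three tenths of a kcal/mol. The gas-phase reaction energy does not settle the direction: in solution an allylic sulfoxide is usually more stable than its sulfenate, though less so with an electron-poor ring on sulfur.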